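How far along its path does the saddle point of this step lie, and does that place it with the other steps of its class?

We begin at the reactant end of the path, where every bond is still as drawn on the left of this reaction: `CC(C)C[C:5]1=[CH:3][C@@H:6](C)[O:9][C:4](=O)[CH2:2]1>>CC(C)C[C:5](/[CH:3]=[CH:6]/C)=[CH2:2].O=[C:4]=[O:9]`. The step drawn here, read from left to right, is a retro-hetero-Diels-Alder loss of carbon dioxide from a 3,6-dihydro-2-pyranone to a diene.

Read the left-hand structure atom by atom. It holds a ring of six members, five carbons and one oxygen, and going round it we meet C5, C3, C6, O9, C4 and C2, and then C5 again. C5 and C3 share the ring's one carbon-carbon double bond. C4 is the carbonyl carbon of the ester group: it carries an oxygen outside the ring by a double bond, and it is joined to O9 in the ring by a single bond.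

Now look at what each reacting atom bears. C5 carries an isobutyl group, attached through that group's methylene carbon. C3 carries one hydrogen. C6 is a stereocentre with a methyl group and a hydrogen, and it is bonded to the ring oxygen O9. C2 is a plain methylene, with two hydrogens, standing between the carbonyl carbon C4 and the alkene carbon C5.

Next come the changes. Two bonds break, C2-C4 and C6-O9, and the ring opens at both. Between atoms that are already joined, four bonds change their order. C2-C5 rises to a double bond. C3-C6 rises to a double bond. O9-C4 rises to a double bond. C5-C3 drops to a single bond.

Then read the right-hand side. C2 is now the methylene end of the diene `[CH2:2]=[C:5](/[CH:3]=[CH:6]/C)CC(C)C`, and C5 still bears the isobutyl group. C6 still bears its methyl group, and it is no stereocentre any more: the product is drawn with C5 and that methyl group trans across the new double bond. C4 departs with O9 and the carbonyl oxygen as `O=C=O`.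

So how high does the path climb, and how far have C2-C4 and C6-O9 come at its saddle point?

At B3LYP-D3(BJ)/def2-SVP in the gas phase: electronic energies, counted from the minimum at the reactant end of the path; a bond's progress is the share made of its change in Wiberg bond order between the path's two ends. 34.0 kcal/mol up to the saddle point, +2.9 kcal/mol from end to end of the path. The saddle point has C2-C4 at 1.73 Å (bond order 0.66) and C6-O9 at 2.25 Å (bond order 0.24). At the saddle point the two breaking bonds have come 53% of their way on the mean; its class, 409 steps computed alike, has a median of 53%, with eight of ten from 50% to 56%: this step lies inside that span. Cut in two at their median reaction energy, -0.4 kcal/mol, these steps stand so: the half with the lower reaction energies has its saddle points at a median of 53%, the other half at 54%: within a point of each other: in this class the two halves do not part; this step is of the half with the higher reaction energies. Beside two other classes computed alike, from the most downhill on, each with its median reaction energy and the median of how far the bonds have come at its saddle points: a 1,3-dipolar cycloaddition of a nitrone to an alkyne, 223 steps: -43.3 kcal/mol, 31%; a [2+2] cycloaddition of two ketenes to a 4-alkylidene beta-lactone (the diketene type), 251 steps: -30.8 kcal/mol, 33%; this step's class, 409 steps: -0.4 kcal/mol, 53%. In 0 of every 100 steps of this step's class the bond that stands in C2-C4's place is further along at the saddle point than the one in C6-O9's, in 100 the other way round; in 0 the two are level or no call can be made; in this step C6-O9 is the further along. Within 3 points of the median of this step's class: there lie eight of ten or more of its steps, and so much a next step of the class has to allow for.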